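`C/[C:9](N)=[CH:7]\[C:5](N)=[O:3]`

A methyl group and an amino group sit on C9, one hydrogen sits on C7, and C5 carries an amino group beside its doubly bonded O3, in the reaction `C/[C:9](N)=[CH:7]\[C:5](N)=[O:3]>>C[C:9]1(N)[O:3][C:5](N)=[CH:7]1`. What changes in this step is this: a carbon-oxygen bond forms, a carbon-carbon single bond becomes a double bond, a carbon-carbon double bond becomes a single bond and a carbon-oxygen double bond becomes a single bond; the class of this step holds steps that start from one molecule, taken from a public data set and computed anew, that share one pattern of such changes with it. The class takes in which changing bonds share an atom and leaves out all else in a structure; in size the members go up to 9 non-hydrogen atoms.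

What is the starting molecule? It is one open chain of four carbons: the methyl carbon, C9, C7 and C5. C9 and C7 share one drawn double bond, C5 and O3 share the other, and a single bond between C7 and C5 joins the two. The chain ends in an amide group at C5.

Which bonds change? C9-O3 forms, joining the oxygen of the amide group to the carbon that bears the methyl group. C9-C7 drops to a single bond. C5-C7 rises to a double bond. C5-O3 drops to a single bond. At the saddle point, the reacting atoms form a ring of four atoms.

What is new in the product? It holds a four-membered ring of three carbons and one oxygen. In that ring C9 now bears the methyl group and the amino group on a saturated carbon, O3 links C9 to C5, and C5 bears its amino group on the ring's double bond to C7.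

Electronic energies in the gas phase, barriers from the minimum at the reactant end of the path; both levels on geometries from B3LYP-D3(BJ)/def2-SVP. -0.1 kcal/mol: by so much this step's barrier moves from B3LYP/def2-SVP, 43.0 kcal/mol, to B3LYP-D3(BJ)/def2-SVP, 42.9 kcal/mol. Over 123 steps of the class, computed alike, that change has a median of +0.3 kcal/mol; its middle eight tenths run from -0.2 kcal/mol to +0.7 kcal/mol: this step lies inside that span. In the median the class hardly moves, by +0.3 kcal/mol: what matters is the allowance; for a next step of this class computed alike, add the class's median to its barrier at B3LYP/def2-SVP and allow 0.5 kcal/mol either way for the barrier at B3LYP-D3(BJ)/def2-SVP: the sum lay that near in eight of ten or more of the steps counted. 0.1 kcal/mol is this step's miss with nothing added, 0.4 kcal/mol its miss with the median added (43.0 kcal/mol gives 43.3 kcal/mol, against 42.9 kcal/mol at B3LYP-D3(BJ)/def2-SVP); the second is within the allowance; here the barrier at B3LYP/def2-SVP taken as it is lies nearer than the sum. The 123 steps counted include this step.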